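The trimethylsilyl member: `C[C:6](C)=[S+:8][O-:5].C[Si](C)(C)[C:4]#[CH:2]>>C[Si](C)(C)[C:4]1=[CH:2][C:6](C)(C)[S:8][O:5]1`. The 4-nitrophenyl member: `C[C:6](C)=[S+:8][O-:5].O=[N+]([O-])c1ccc([C:4]#[CH:2])cc1>>C[C:6]1(C)[S:8][O:5][C:4](c2ccc([N+](=O)[O-])cc2)=[CH:2]1`. As drawn, from left to right, either reaction is a 1,3-dipolar cycloaddition of a sulfine (a thiocarbonyl oxide) to an alkyne.

Same in both: the trimethylsilyl member and the 4-nitrophenyl member start from one sulfine, `C[C:6](C)=[S+:8][O-:5]`. C6 carries two methyl groups and is double-bonded to S8, and S8 is bonded to O5, with a formal positive charge on S8 and a formal negative charge on O5. The partner in each reaction is a terminal alkyne, with the triple bond C2-C4: C2 carries a hydrogen, C4 the group that varies. Two bonds form, C6-C2 and O5-C4. Nothing is drawn as breaking outright. C6-S8 drops to a single bond, and C2-C4 is drawn as a double bond in the product. S8-O5 is drawn single on both sides, and the formal charges are absent from the product.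

The one change is the group on C4. In the trimethylsilyl member, C4 is bonded to the silicon of a trimethylsilyl group. In the 4-nitrophenyl member, C4 is bonded to a carbon of a benzene ring that has a nitro group at the para position. Either way, the group sits directly on an atom that gains a bond. Each product is a five-membered ring of C6, S8, O5, C4 and C2, with two methyl groups on C6, a hydrogen on C2 and the varied group on C4: `CC1(C)C=C([Si](C)(C)C)OS1` for the trimethylsilyl member, `CC1(C)C=C(c2ccc([N+](=O)[O-])cc2)OS1` for the 4-nitrophenyl member.

No lower barrier is named where the two lie within 1.0 kcal/mol; both media are asked on one set of geometries, optimised in the gas phase; either member's barrier starts from the separated molecules; the kind of energy and the level stay the same throughout: electronic energy, at B3LYP-D3(BJ)/def2-SVP. The trimethylsilyl member's barrier stands at 9.8 kcal/mol and the 4-nitrophenyl member's at 11.9 kcal/mol in the gas phase: the two lie 2.1 kcal/mol apart, and the trimethylsilyl member has the lower barrier. The trimethylsilyl member comes to a barrier of 12.0 kcal/mol in a conductor-like polarizable continuum model of toluene, the 4-nitrophenyl member to one of 12.8 kcal/mol; at 0.8 kcal/mol apart the two are too close to call. From the gas phase to the conductor-like model of toluene the trimethylsilyl member's barrier moves by +2.2 kcal/mol and the 4-nitrophenyl member's by +0.9 kcal/mol: the gap (the 4-nitrophenyl member's barrier less the trimethylsilyl member's) goes from +2.1 kcal/mol to +0.8 kcal/mol and so moves by 1.3 kcal/mol. Over 562 counted pairs, made of 457 reactions of this class, a gap moves by 0.2 kcal/mol in the median where a barrier moves by 1.6 kcal/mol (sizes alone), and by 0.5 kcal/mol or less in eight pairs of ten; counted over the 276 pairs whose gap is called in the gas phase: the same order in the conductor-like model of toluene in 243, the other order in none, too close to call in 33; the count holds this pair too. If a further pair of this class is in question, the gap in the gas phase stands for the gap in the conductor-like model of toluene, give or take 0.5 kcal/mol in eight cases of ten; a single barrier is another matter: its median move, 1.6 kcal/mol, is at least twice the gap's, 0.2 kcal/mol; these numbers leave aside how near the continuum model comes to the truth. Worked on this pair: a move of 1.3 kcal/mol, beyond the 0.5 kcal/mol that eight of ten keep; the trimethylsilyl member has the lower barrier in the gas phase; in the conductor-like model of toluene the two are too close to call.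

How often such an estimate holds was counted on some computed cases of the class; for further cases it may hold less often.

Outside that comparison, on the same geometries, the more reliable ωB97M-V/def2-TZVP gives gas-phase barriers of 21.2 kcal/mol for the trimethylsilyl member and 22.8 kcal/mol for the 4-nitrophenyl member.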